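`[CH2:9]=[N+:4]=[N-:1].c1coc(C[C:3]#[CH:2])n1`

Question: across four related reactants, how high is the barrier to closing the new ring, and which other computed quantity changes from member to member along with it?

One position varies: the group on the methylene carbon attached to C3. Four groups are tried there: oxazol-2-yl, 3-pyridyl, 2-chlorophenyl and ethoxycarbonyl. The oxazol-2-yl member serves as the drawn example: `[CH2:9]=[N+:4]=[N-:1].c1coc(C[C:3]#[CH:2])n1>>c1coc(C[C:3]2=[CH:2][CH2:9][N:4]=[N:1]2)n1`. The reactant `[CH2:9]=[N+:4]=[N-:1]` is common to all four members, with a positive formal charge on N4, a negative one on N1, and C9 at the other end of the chain. Two bonds form in every member, C9-C2 and N1-C3. C2 is the terminal carbon of the triple bond and bears hydrogen, while C3 bears the methylene carbon and, through it, the varied group. As drawn, C9-N4 drops to a single bond. C2-C3 is triple on the left of the arrow and double in the product. At the transition state the reacting atoms C9, N4, N1, C3 and C2 form a ring of five atoms in each member.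

The varied group is attached to none of these five atoms: one methylene carbon stands between it and C3. The members differ in what is bonded to that methylene carbon. Three of them place a ring carbon there and the fourth a carbonyl carbon. In `C#CCc1ncco1` the oxazol-2-yl group is a five-membered ring, attached through the carbon bonded to both the ring oxygen and the ring nitrogen. In `C#CCc1cccnc1` the 3-pyridyl group is a six-membered ring, with its nitrogen two bonds from the attachment carbon. In `C#CCc1ccccc1Cl` the 2-chlorophenyl group is a six-membered carbon ring, with chlorine on the ring carbon beside the attachment carbon. In `C#CCC(=O)OCC` the ethoxycarbonyl group has no ring at all. The drawn structures thus give three groups: two members with a ring nitrogen, one with a ring chlorine, and one with an open chain.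

Four questions are open. How high is each barrier? Does the reaction energy change along with it? Do the two distances at the transition state shift from group to group? Do the charges on the reacting atoms shift?

Unless something else is named, an energy here is an electronic energy at ωB97M-V/def2-TZVP on geometries from B3LYP-D3(BJ)/def2-SVP in the gas phase and a barrier is counted from the separated molecules.

Start with the two members that have a ring nitrogen: the barrier in electronic energy above the separated molecules at ωB97M-V/def2-TZVP//B3LYP-D3(BJ)/def2-SVP in the gas phase for the oxazol-2-yl member, 15.8 kcal/mol, and that for the 3-pyridyl member, 16.5 kcal/mol, are about the same. Turning to the remaining pair, the barrier in electronic energy above the separated molecules at ωB97M-V/def2-TZVP//B3LYP-D3(BJ)/def2-SVP in the gas phase for the 2-chlorophenyl member, 17.2 kcal/mol, is higher than that for the ethoxycarbonyl member, 16.0 kcal/mol. The series as a whole covers a range of 1.4 kcal/mol between the lowest and the highest value of the barrier in electronic energy above the separated molecules at ωB97M-V/def2-TZVP//B3LYP-D3(BJ)/def2-SVP in the gas phase in the series.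

Does the reaction energy go along with the barrier? In rising order of the reaction energy in electronic energy between the separate, relaxed molecules of the two sides at ωB97M-V/def2-TZVP//B3LYP-D3(BJ)/def2-SVP in the gas phase: the ethoxycarbonyl member, -59.7 kcal/mol, and the oxazol-2-yl member, -59.6 kcal/mol, about the same; the 3-pyridyl member, -58.2 kcal/mol, and the 2-chlorophenyl member, -58.0 kcal/mol, about the same.

The questions on structure and charge need one further convention. The bond orders are of Wiberg's kind, in the IAO basis and the charges are IAO charges, at B3LYP-D3(BJ)/def2-SVP. Where does the saddle point stand on the path? The transition state is early in all four members.

Do the distances between the reacting atoms shift with the group? The optimised saddle points have C9-C2 at 2.24 Å and N1-C3 at 2.38 Å at the transition state of the oxazol-2-yl member, and C9-C2 at 2.23 Å and N1-C3 at 2.38 Å at the transition state of the 3-pyridyl member. The remaining pair has C9-C2 at 2.24 Å and N1-C3 at 2.38 Å at the transition state of the 2-chlorophenyl member, and C9-C2 at 2.24 Å and N1-C3 at 2.38 Å at the transition state of the ethoxycarbonyl member.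

Charges come next, one atom at a time, beginning with the terminal carbon of the triple bond. The calculation places a charge of -0.24 e on C2 at the transition state of the oxazol-2-yl member, and a charge of -0.25 e on C2 at the transition state of the 3-pyridyl member. For the remaining pair it places a charge of -0.24 e on C2 at the transition state of the 2-chlorophenyl member, and a charge of -0.24 e on C2 at the transition state of the ethoxycarbonyl member.

The other end of the ring comes last, at the nitrogen that bore the negative formal charge. Here the optimised structures carry a charge of -0.11 e on N1 at the transition state of the oxazol-2-yl member, and a charge of -0.11 e on N1 at the transition state of the 3-pyridyl member. The remaining pair carries a charge of -0.11 e on N1 at the transition state of the 2-chlorophenyl member, and a charge of -0.10 e on N1 at the transition state of the ethoxycarbonyl member.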